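Which groups sit on or next to the reacting atoms in `C[C@@H:6]1[CH:7]=[C:2](c2ccc(F)cc2)[CH2:9][C:1]1=[O:3]>>C/[CH:6]=[CH:7]/[C:2](c1ccc(F)cc1)=[CH2:9].[C-:1]#[O+:3]`? The step drawn here, read from left to right, is a cheletropic loss of carbon monoxide from a cyclic ketone to a diene.

C1 is the carbonyl carbon, with O3 double-bonded to it and with C6 and C9 as its two ring neighbours. C6 carries a methyl group and one hydrogen and is drawn as a stereocentre. C9 is a methylene carbon. C7, next to C6, bears one hydrogen, and C2, next to C9, bears a para-fluorophenyl group; C7 and C2 share the ring double bond.

What are the molecules on each side? The reactant `C[C@@H]1C=C(c2ccc(F)cc2)CC1=O` is a five-membered cyclic ketone. On the product side stand two molecules: the open-chain conjugated diene `C=C(/C=C/C)c1ccc(F)cc1` and carbon monoxide `[C-]#[O+]`.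

Which bonds are gone, and which are new? C6-C1 breaks and C9-C1 breaks. No bond joins two atoms that are unbonded in the reactant. C6-C7 rises to a double bond, C2-C9 rises to a double bond, C7-C2 drops to a single bond, and C1-O3 rises to a triple bond. C6 is no stereocentre in the diene, and its double bond to C7 is drawn trans.

One set of geometries, optimised at B3LYP-D3(BJ)/def2-SVP, serves both levels; reaction energies are differences between the separate, relaxed molecules of the two sides; the energies are electronic, in the gas phase.

This step's reaction energy is 30.2 kcal/mol at B3LYP-D3(BJ)/def2-SVP and 23.4 kcal/mol at B3LYP-D3(BJ)/def2-TZVP; the shift is -6.8 kcal/mol.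

In this class, with 454 steps counted, shifts run from -6.9 kcal/mol to -5.6 kcal/mol in eight cases of ten, with a median of -6.3 kcal/mol; among those counted, this step lies inside that span.

Given a further step of the class, its reaction energy at B3LYP-D3(BJ)/def2-SVP less 6.3 kcal/mol stands for the one at B3LYP-D3(BJ)/def2-TZVP, usually to within 0.7 kcal/mol (how far that span reaches from its median); that margin is on the change of level alone.

Applied to this step, the rule turns 30.2 kcal/mol into 23.9 kcal/mol (less 6.3 kcal/mol); the value computed at B3LYP-D3(BJ)/def2-TZVP is 23.4 kcal/mol; the two values lie 0.5 kcal/mol apart, inside the margin.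

How often such an estimate holds was counted on some computed cases of the class; for further cases it may hold less often.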